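Here is the step I have to reason through: `c1c(=O)c2c(c([C@@H]3CCN(C)[CH:9]=[C:8]3[O:4][CH2:3][CH:6]=[CH2:7])c(cc2O)O)oc1-c1c(Cl)cccc1>>c12c(c(=O)cc(-c3c(cccc3)Cl)o2)c(O)cc(O)c1[C@@H]1CCN(C)[C@H:9]([C:8]1=[O:4])[CH2:7][CH:6]=[CH2:3]`. The forecaster thought of one concerted shift of electrons on seeing these structures. In kind, the step is a Claisen rearrangement of an allyl enol ether.

I read the atoms myself. O4 sits between C8 and C3. C8 carries a double bond to C9, and C6 carries one to C7. C9 is bonded to the ring nitrogen. The nitrogen ring has six atoms. One bond forms and one breaks: C7-C9 forms, and C3-O4 breaks. C8-C9 falls to a single bond. O4-C8 becomes a double bond. C6-C3 rises to a double bond. C7-C6 falls to a single bond. So the allyl group moves from oxygen to C9, and C8 is a ketone carbon in the product.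

How high should the climb be? The forecaster judged the unsubstituted parent a fair baseline. The forecaster reasoned that the nitrogen should push density onto C9, which is probably mistaken, since an enamine nitrogen pushes density onto the far carbon, here C8. It also expected some cost, since C9 would have to pyramidalize and the conjugation would be lost. The forecaster concluded that a donor should stabilize a polarized transition state. The forecaster thought the phenolic hydroxyl group near O4 should help that transition state a little further. The same contact might also help the reactant minimum. The net barrier should sit somewhat under the baseline.

And the transition state? The forecaster expected a stretched C3-O4. C7-C9 should remain the longer contact. The forecaster reasoned that the donor at C9 should favour a dissociative structure. That should push C3-O4 slightly further out.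

I commit to those expectations and turn to the calculation. Energy comes now: the measure is gas-phase electronic energy, from the path's first minimum, where nothing else is named. The neural network potential OrbMol v2 produced structures and energies.

The reactant faces a barrier of 26.8 kcal/mol, and the blind guess of 25.0 kcal/mol for the barrier lay 1.8 kcal/mol too low. For the step as a whole I note a reaction energy of -16.8 kcal/mol from start to end of the path. The path started from one initial conformer.

Bond orders come next: GFN2-xTB gave the bond orders, of Wiberg's kind. Around C8 I write down a bond order of 1.40 for O4-C8 in the transition structure beside a bond order of 1.37 for C8-C9. Around C6 I write down a bond order of 1.39 for C6-C3 beside a bond order of 1.55 for C7-C6.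

Now the bond that breaks. I write down a C3-O4 distance of 1.43 Å at the path's reactant end. Beside it stands a C3-O4 distance of 1.94 Å at the transition state, and the forecast of 2.03 Å for C3-O4 ended up 0.09 Å too long. This contact carries a bond order of 0.41 for C3-O4.

Now the bond that forms. I note a C7-C9 distance of 1.55 Å at the product end of the path. Here I have a bond order of 0.26 for C7-C9 at the saddle point. The length that goes with it is a C7-C9 distance of 2.33 Å in the transition structure, and the guess of 2.32 Å for C7-C9 proved 0.01 Å too short. The potential was built to copy ωB97M-V with def2-TZVPD. The energy of the saddle point was lowered by three tenths of a kcal/mol, a correction fitted to DFT on similar steps.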